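`C[C:1](C(O)[CH2:7]C)=[O:5]`

Next to the carbonyl carbon C1 of the ketone `C[CH2:7]C(O)[C:1](C)=[O:5]` stand a methyl group and a carbon bearing a hydroxyl group and one hydrogen; that second carbon also carries an ethyl group, whose methylene carbon is C7. The step as drawn is `C[C:1](C(O)[CH2:7]C)=[O:5]>>C[C:1]1([OH:5])C(O)[CH:7]1C`, with `CC1C(O)C1(C)O` as its product. A class means here the same pattern of bonds that form, break or change their order, between the same elements; its members are steps of two public data sets, computed anew.

The reactant is an open chain of five carbons with a methyl group at each end. C1 bears the oxygen O5 by a double bond and carries no hydrogen. C7 bears two hydrogens, H7 among them, along with its methyl group, and no oxygen stands on it. The hydroxyl-bearing carbon lies between C1 and C7, so a bond between these two carbons closes a ring of three carbons. The hydroxyl group already present stays as drawn, and none of its bonds stands among those that change.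

The C7-H7 bond breaks, and H7 ends on O5, where the O5-H7 bond forms. In the same step the new bond C7-C1 forms, and C1-O5 drops to a single bond. At the saddle point the reacting atoms C1, O5, H7 and C7 form a ring of four atoms. The second hydrogen on C7 stays in place.

The product is a cyclopropane with no carbonyl group: C1 now bears its methyl group and the new hydroxyl group O5-H7, and C7 bears its methyl group and one hydrogen.

Electronic energies in the gas phase, barriers from the minimum at the reactant end of the path; both levels on geometries from B3LYP-D3(BJ)/def2-SVP. This step's barrier reads 87.8 kcal/mol at M06-2X/def2-TZVP and 89.8 kcal/mol at ωB97M-V/def2-TZVP, a move by +2.0 kcal/mol. The 95 steps of its class computed alike show -0.4 kcal/mol in the median for that change, eight of ten between -1.8 kcal/mol and +0.6 kcal/mol: this step lies over the upper end of that span. A small median move, -0.4 kcal/mol: what counts on a next step of this class computed alike is the allowance, 1.4 kcal/mol around the barrier at M06-2X/def2-TZVP with the median added: it held in eight of ten or more of these steps. For this step the sum did not come within the allowance: 87.4 kcal/mol, 2.4 kcal/mol from its barrier at ωB97M-V/def2-TZVP; with nothing added the two barriers lie 2.0 kcal/mol apart; this step is itself among the 95 steps counted.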